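`CC(C)[C:9](C)=[C:5]=O.C[CH:7]=[O:4]>>CC(C)[C@@:9]1(C)[C:5](=O)[O:4][C@@H:7]1C`

`CC(C)[C:9](C)=[C:5]=O.COC(=O)[CH:7]=[O:4]>>COC(=O)[C@H:7]1[C@:9](C)(C(C)C)[C:5](=O)[O:4]1`

Read from left to right, both reactions drawn here are of one class: each is a [2+2] cycloaddition of a ketene with a carbonyl compound to a beta-lactone.

The one change between the two reactions is the group on C7: a methyl group in the methyl member, a methoxycarbonyl group in the methoxycarbonyl member. C7 is the aldehyde carbon, and it gains a bond in the reaction. The changed group therefore sits directly on a reacting atom. The aldehyde is acetaldehyde in the methyl member and methyl glyoxylate in the methoxycarbonyl member; in each, C7 carries one hydrogen and is double-bonded to O4. The ketene is the same molecule in both: C9 bears a methyl group and an isopropyl group and is double-bonded to C5, and C5 is double-bonded to its own oxygen. In both members two bonds form, C9-C7 and C5-O4. C9-C5 drops to a single bond, and C7-O4 drops to a single bond. Each product is a beta-lactone with a ring of four atoms, running C9, C5, O4, C7. C5 is the ring's carbonyl carbon, with its oxygen outside the ring. C9 keeps its methyl and isopropyl groups, and C7 keeps its hydrogen and the changed group. The methoxycarbonyl group keeps its bonds as drawn.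

The barriers are told at B3LYP-D3(BJ)/def2-SVP, in the gas phase, all of them; one set of geometries, from B3LYP-D3(BJ)/def2-SVP, serves both kinds of energy, and the harmonic frequencies come from there too; gaps of 1.0 kcal/mol or less are left uncalled; the zero of both barriers is the separated molecules; the zero-point-corrected energy is the electronic energy plus the zero-point energy of the harmonic vibrations.

The methyl member comes to a barrier of 21.5 kcal/mol in electronic energy, the methoxycarbonyl member to one of 17.2 kcal/mol; between the two lies a gap of 4.3 kcal/mol, the methoxycarbonyl member being the lower.

The barriers in the zero-point-corrected energy are 23.2 kcal/mol for the methyl member and 18.7 kcal/mol for the methoxycarbonyl member; the methoxycarbonyl member's is the lower by 4.5 kcal/mol.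

The change from electronic energy to the zero-point-corrected energy moves the methyl member's barrier by +1.7 kcal/mol and the methoxycarbonyl member's by +1.5 kcal/mol; the gap between the two, counted as the methoxycarbonyl member's barrier less the methyl member's, changes from -4.3 kcal/mol to -4.5 kcal/mol, by 0.2 kcal/mol.

With 461 pairs of 357 reactions of this class counted, by size, the median move is 1.6 kcal/mol for a barrier and 0.1 kcal/mol for a gap, and eight gaps of ten move by 0.3 kcal/mol or less; counted over the 338 pairs whose gap is called in electronic energy: the same order in the zero-point-corrected energy in 333, the other order in none, too close to call in 5; the count holds this pair too.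

For a further pair of this class, the gap in electronic energy stands for the gap in the zero-point-corrected energy, give or take 0.3 kcal/mol in eight cases of ten; a single barrier is another matter: its median move, 1.6 kcal/mol, is at least twice the gap's, 0.1 kcal/mol; these numbers are on the change of the kind of energy alone, not on how true the harmonic treatment is.

This pair's gap moves by 0.2 kcal/mol, within the 0.3 kcal/mol that eight of ten keep; the order of the two holds, with the methoxycarbonyl member the lower in electronic energy as in the zero-point-corrected energy.

How often such an estimate holds was counted on some computed cases of the class; for further cases it may hold less often.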